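The forecaster's first thought, and we can put it on the board as it came, was that an oxygen-nitrogen-carbon unit would add across a carbon-carbon double bond. Let us name the players before we go on: partner A is `CC(=O)[C:4]#[N+:9][O-:2]`, which bears O2, C4 and N9, and partner B is `[CH2:8]=[C:7](C)S(C)(=O)=O`, which bears C7 and C8. As drawn, C4 carries an acetyl group, and C7 carries a methyl group and a methylsulfonyl group, while C8 is a plain methylene end. The bond C4-C7 forms, the bond O2-C8 forms, and so a ring of five atoms closes in the product, with C7 bonded to four non-hydrogen neighbours.

From there the forecaster reasoned that the acetyl group would pull the orbitals of one partner down and that the sulfonyl group would do likewise for the other. It reasoned that the pairing of orbitals between them should therefore be weak. The forecaster thought that joining C4 to the fully substituted carbon would be the more demanding way round, so it expected a barrier above that of an unencumbered case of the same kind. On the geometry, the forecaster expected the carbon-carbon bond to be the closer contact at the saddle point, and it expected the carbon-oxygen contact to stay further out. The forecaster judged that the groups on C7 should stretch the carbon-carbon contact somewhat. With a reaction that it thought would release a middling amount of energy, and with partly made bonds, the forecaster concluded that the saddle point would be central.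

Now we turn to the computed structure, and we start with the geometry of the five reacting atoms. On the carbon-carbon side, the optimised saddle point has C4-C7 measuring 2.21 Å at the transition state. The forecast of 2.20 Å for C4-C7 came out 0.01 Å too short, which counts as a hit. For scale, the finished ring shows C4-C7 measuring 1.51 Å at the product end of the path. We move across the ring to the oxygen end, where the same structure has O2-C8 measuring 2.30 Å at the transition state. As to that distance, the forecast of 2.50 Å for O2-C8 came out 0.20 Å too long.

How far have the bonds themselves come? A word on bookkeeping before we answer: the bond orders are of Wiberg's kind, in the IAO basis and the charges are IAO charges, at B3LYP-D3(BJ)/def2-SVP. In those terms the bond order of C4-C7 at the transition state, 0.29, and that of O2-C8, 0.24, are about the same. Within the two partners, the calculation finds a C4-N9 bond order of 2.06 at the transition state and a C7-C8 bond order of 1.63. Expressed as progress, on average the two forming bonds stand at 27% of their change in bond order. Where on the path does that put the saddle point? The blind forecast that the transition state would be central does not hold: the saddle point is early.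

What do the frontier orbitals look like? We find that the gap from the HOMO of partner B to the LUMO of partner A at B3LYP-D3(BJ)/def2-SVP, 5.4 eV, is smaller than the gap from the HOMO of partner A to the LUMO of partner B at B3LYP-D3(BJ)/def2-SVP, 6.7 eV. At the saddle point there is a net charge of -0.01 e on partner A at the transition state.

That leaves the energies, and we fix the convention once: unless something else is named, an energy here is an electronic energy at ωB97M-V/def2-TZVP on geometries from B3LYP-D3(BJ)/def2-SVP in the gas phase, and a barrier is counted from the complex of the two partners. We look at the bill for bending the partners into shape, where the 18.7 kcal/mol of electronic energy to distort partner A, the 12.8 kcal/mol of electronic energy to distort partner B and the electronic interaction energy of -25.0 kcal/mol between them add up to the barrier of 6.5 kcal/mol in electronic energy above the separated molecules at B3LYP-D3(BJ)/def2-SVP in the gas phase. From end to end the path comes with a reaction energy of -45.5 kcal/mol in electronic energy between the minima at the two ends of the path at ωB97M-V/def2-TZVP//B3LYP-D3(BJ)/def2-SVP in the gas phase. And the climb itself, the quantity we have been walking toward all along, comes out as a 21.1 kcal/mol barrier in electronic energy above the complex of the two partners at ωB97M-V/def2-TZVP//B3LYP-D3(BJ)/def2-SVP in the gas phase. On the height of that climb, the blind forecast of 17.0 kcal/mol for the barrier in electronic energy above the complex of the two partners at ωB97M-V/def2-TZVP//B3LYP-D3(BJ)/def2-SVP in the gas phase came out 4.1 kcal/mol too low.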